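On seeing `O=[C:7]1[CH:9]=[C:5](c2ccncc2)[C@H:2]1F>>O=[C:7]=[CH:9]/[C:5](c1ccncc1)=[CH:2]/F`, the forecaster reasoned that the carbonyl carbon C7 would become the middle carbon of a ketene as the ring opens. As drawn, from left to right, this step is an electrocyclic ring opening of a cyclobutenone to a vinylketene. The reactant `O=[C:7]1[CH:9]=[C:5](c2ccncc2)[C@H:2]1F` has a four-membered ring. Its carbonyl carbon C7 is bonded to C9 and to C2, C9 is doubly bonded to C5, C5 bears the pyridine ring, and C2 bears the fluorine and closes the ring back to C7. C7-C2 breaks, C7-C9 rises to a double bond, C9-C5 drops to a single bond and C5-C2 rises to a double bond on the way to `O=C=C/C(=C/F)c1ccncc1`.

The forecaster expected the pi system of the carbonyl group to accept electron density from the breaking bond, and it reasoned that this would make the opening easier than that of a plain cyclobutene. The fluorine on C2 should rotate outward to escape repulsion between its lone pairs and the breaking bond. The pyridine ring on C5 should stay conjugated with the moving double bond along the path. The forecaster judged that these two substituents would nudge the barrier a little below that of the unsubstituted ring. At the saddle point the breaking bond should be stretched well past a single-bond length, while it should still be far from broken. The forecaster pictured a ring only partly flattened and a ketene not yet linear, and it concluded that the transition state would be central.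

The energy of the opening is the next question. What follows is electronic energy at ωB97M-V/def2-TZVP on geometries from B3LYP-D3(BJ)/def2-SVP in the gas phase wherever nothing else is named, with each barrier counted from the minimum at the reactant end of the path. For the opening of `O=C1C=C(c2ccncc2)[C@H]1F`, the calculation gives a 25.8 kcal/mol barrier in electronic energy above the minimum at the reactant end of the path at ωB97M-V/def2-TZVP//B3LYP-D3(BJ)/def2-SVP in the gas phase. The blind forecast of 26.0 kcal/mol for the barrier in electronic energy above the minimum at the reactant end of the path at ωB97M-V/def2-TZVP//B3LYP-D3(BJ)/def2-SVP in the gas phase lies 0.2 kcal/mol over the calculated value and counts as a hit. The whole step, from ring to ketene, has a reaction energy in electronic energy between the minima at the two ends of the path at ωB97M-V/def2-TZVP//B3LYP-D3(BJ)/def2-SVP in the gas phase that comes to 1.2 kcal/mol. The path runs in one stage.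

The next thing to look at is the bond that opens. The optimised structures have C7-C2 measuring 1.57 Å at the reactant end of the path and C7-C2 measuring 2.08 Å at the transition state. The forecast of 2.14 Å for C7-C2 is 0.06 Å longer than the calculated value and counts as a hit.

By bond order is meant the Wiberg bond order in the IAO basis, by charge the IAO charge, at B3LYP-D3(BJ)/def2-SVP. The carbonyl carbon has 0.35 e on C7 at the reactant end of the path and 0.38 e on C7 at the transition state. The carbon bearing the fluorine has 0.12 e on C2 at the reactant end of the path and 0.06 e on C2 at the transition state. How far each bond has come is the remaining matter. The calculation has C7-C2 with a bond order of 0.41, and C7-C2 stands at 57% of its change in bond order. The other three bonds show C7-C9 with a bond order of 1.35, C5-C2 with a bond order of 1.29 and C9-C5 with a bond order of 1.34. On the position of the saddle point along the path: the blind forecast that the transition state would be central holds: the transition state is central.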